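What did the forecaster have in hand, and what was missing? It had the two drawn structures, the list of bonds that change, and the question. It had no length, no energy and no bond order. The reactant is `N/[C:5](=[O+:1]/[CH3:9])[NH:8][O-:3]`, the product `N[C:5](=[O:1])[NH:8][O:3][CH3:9]`. As drawn, the methyl carbon C9 sits on the positively charged oxygen O1, and the negatively charged oxygen O3 sits on N8. Between O1 and O3 stand C5 and N8. In the step, C9-O1 breaks and C9-O3 forms, and the formal charges on the two oxygens vanish. The reacting atoms O1, C5, N8, O3 and C9 form a ring of five atoms at the transition state.

From that much, the forecaster reasoned toward a barrier. It reasoned that a substitution at a saturated carbon would want the incoming and the leaving oxygen on opposite sides of C9. The ring, in the forecaster's view, could not open the angle at C9 to anything like a straight line, so the barrier should stand above that of an unconstrained transfer between two molecules. Against this, the forecaster argued that cancelling two opposite charges in a vacuum should place the product a long way below the reactant. It reasoned that a strong nucleophile and a good leaving group should keep the climb moderate all the same.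

The same driving force decided the forecaster's geometry. The forecaster inferred that a strongly exothermic step should have an early transition state. C9-O1 was expected to be only moderately stretched, and C9-O3 was expected to be still long, with the methyl carbon closer to O1 than to O3.

What has to be known to test this? The geometry comes before any energy. How long is the bond to the leaving oxygen to begin with? The optimised structures have C9-O1 measuring 1.44 Å at the reactant end of the path. And at the saddle point? There the calculation finds C9-O1 measuring 2.00 Å at the transition state. On this distance, the forecast of 1.85 Å for C9-O1 came out 0.15 Å too short, which counts as a hit.

The other oxygen is the next thing to ask about. The contact between the methyl carbon and the incoming oxygen appears as C9-O3 measuring 2.19 Å, and it ends as C9-O3 measuring 1.42 Å at the product end of the path. The blind forecast of 2.05 Å for C9-O3 at the transition state came out 0.14 Å too short, which counts as a hit.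

Distances alone do not say how much bonding is left in each contact, and for that a definition is needed: by bond order is meant the Wiberg bond order in the IAO basis, by charge the IAO charge, at B3LYP-D3(BJ)/def2-SVP. With it, the saddle point carries a C9-O1 bond order of 0.43 at the transition state and a C9-O3 bond order of 0.42. How far along its own change is each bond? C9-O1 stands at 54% of its change in bond order, and C9-O3 stands at 43% of its change in bond order. On average the two forming and breaking bonds stand at 48% of their change in bond order. As for where the saddle point lies between the two minima, the blind forecast that the transition state would be early does not hold: the transition state is central.

Do the two oxygens and the carbon in flight change their charges on the way? On the incoming oxygen the analysis gives a charge of -0.55 e on O3 at the reactant end of the path and a charge of -0.49 e on O3 at the transition state. On the leaving oxygen it gives a charge of -0.34 e on O1 at the reactant end of the path and a charge of -0.43 e on O1 at the transition state.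

Only the energies remain, and they need a convention: barriers are counted from the minimum at the reactant end of the path; unless something else is named they are given in electronic energy, in the gas phase, at ωB97M-V/def2-TZVP//B3LYP-D3(BJ)/def2-SVP. How much does the cancelling of the charges release? The two minima are separated by a reaction energy of -32.3 kcal/mol in electronic energy between the minima at the two ends of the path at ωB97M-V/def2-TZVP//B3LYP-D3(BJ)/def2-SVP in the gas phase. How high is the climb to the five-membered arrangement? The path passes over a barrier in electronic energy above the minimum at the reactant end of the path at ωB97M-V/def2-TZVP//B3LYP-D3(BJ)/def2-SVP in the gas phase that comes to 36.6 kcal/mol. Set against that number, the blind forecast of 22.0 kcal/mol for the barrier in electronic energy above the minimum at the reactant end of the path at ωB97M-V/def2-TZVP//B3LYP-D3(BJ)/def2-SVP in the gas phase came out 14.6 kcal/mol too low.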